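`[Pd+:4](<-[P:3](C)(C)c1ccccc1)(<-[OH:5][B-:1]1(OCCO1)[c:2]1ccc(cc1)F)[c:6]1cc2c(nc1C=O)N(C(=O)Nc1ccc(cn1)C#N)CCC2`

Next to the metal Pd4 sit a phosphine, the pyridine carbon C6 and the hydroxyl oxygen O5, which links the metal to a boronate. The step is written `[Pd+:4](<-[P:3](C)(C)c1ccccc1)(<-[OH:5][B-:1]1(OCCO1)[c:2]1ccc(cc1)F)[c:6]1cc2c(nc1C=O)N(C(=O)Nc1ccc(cn1)C#N)CCC2>>[Pd:4](<-[OH:5][B:1]1OCCO1)(<-[P:3](C)(C)c1ccccc1)([c:2]1ccc(cc1)F)[c:6]1cc2CCCN(c2nc1C=O)C(=O)Nc1ncc(C#N)cc1`. The step is a transmetalation from a bound boronate. The phosphine is dimethylphenylphosphine, bound through P3. The source of the energies and structures is a neural network potential named OrbMol v2. The pyridine ring at C6 holds a formyl group on the neighbouring carbon and is fused to a saturated ring, whose nitrogen carries a urea ending in a cyanopyridine. Boron B1 holds O5 and the oxygens of an ethylene glycol ring, and the group that moves is the para-fluorophenyl ring attached by C2. The drawing puts a positive charge on Pd4 and a negative charge on B1, and the end form is neutral at both atoms. At the start C2 is bound to B1 and already reaches the fourth site on Pd4. The bond Pd4-C2 is completed, and C2-B1 is lost.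

The drawing leaves several things open. How far has the aryl group crossed at the top of the path? Does boron keep its tetrahedral shape there? Does the oxygen link hold while the aryl group crosses? Does the phosphine respond to the arriving carbon, and does C6 stay in place? What does the crossing cost, and where does the end lie against the start?

The shape at the three points answers these in turn. Around Pd4, C2 faces P3 and O5 faces C6 at the saddle point. Pd4-C2 reads 2.14 Å in the transition structure, against 2.35 Å in the form it leaves and 2.04 Å in the form it reaches. In the form it leaves C2-B1 is 1.64 Å, at the transition state 2.00 Å. The potential approximates ωB97M-V in def2-TZVPD. The sum of the three oxygen-boron-oxygen angles at B1 goes from 325° in the form it leaves to 342° at the saddle point and to 360° in the form it reaches. At the saddle point B1-O5 reads 1.46 Å; it is 1.56 Å in the form it leaves and 1.39 Å in the form it reaches. Pd4-O5 passes from 2.11 Å in the form it leaves to 2.14 Å at the saddle. At the transition state Pd4-P3 stands at 2.27 Å; it is 2.22 Å in the form it leaves and 2.34 Å in the form it reaches. In the form it leaves Pd4-C6 is 1.98 Å, at the saddle point 1.98 Å, in the form it reaches 1.97 Å.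

The energies come last. Counting starts at the starting form, with gas-phase electronic energy. This step carries a barrier of 12.3 kcal/mol. One starting conformer underlies the barrier. The end minus the start comes to -0.1 kcal/mol, and the two count as level. This is one step of the cycle, from a complex taken as already formed.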